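Take this step and start with what sits on the reacting atoms: `CC(=O)O[C:8]1=[CH:9][S:3][C@H:7]1C>>CC(=O)O/[C:8]([CH:9]=[S:3])=[CH:7]\C`. The ring as drawn has four atoms: C8, C9, S3 and C7. C7 carries a methyl group and a hydrogen, its neighbour C8 carries the acetoxy group through the ester oxygen, C9 carries a hydrogen, and sulfur sits between C9 and C7. What has to change? S3-C7 breaks, and the ring is open. S3-C9 rises to a double bond, C8-C7 rises to a double bond, and C9-C8 drops to a single bond. The step drawn here, read from left to right, is a four-electron ring opening of a 2H-thiete.

Where do the structures for this step come from? The saddle point and the minima on both sides were optimised at B3LYP-D3(BJ)/def2-SVP, and each other level you meet here is a single point on those structures. That leaves two open questions for you. How high is the barrier to opening this ring? And how far does that number differ from level to level?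

Energies are given in electronic energy at B3LYP-D3(BJ)/def2-SVP in the gas phase and a barrier is counted from the reactant at its lowest located minimum, unless something else is named. For this step the calculation gives a barrier of 23.0 kcal/mol at B3LYP-D3(BJ)/def2-SVP in the gas phase, in electronic energy, above the reactant at its lowest located minimum. A single point on those structures comes out at a barrier of 22.6 kcal/mol at B3LYP/6-31G(d)//B3LYP-D3(BJ)/def2-SVP in the gas phase, in electronic energy, above the reactant at its lowest located minimum. The third level in play returns a barrier of 28.9 kcal/mol at ωB97X-D/def2-SVP//B3LYP-D3(BJ)/def2-SVP in the gas phase, in electronic energy, above the reactant at its lowest located minimum.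

What about the open-chain product, `C/C=C(/C=S)OC(C)=O`, set against the ring? Opening the ring comes with a -9.4 kcal/mol reaction energy at B3LYP-D3(BJ)/def2-SVP in the gas phase, in electronic energy, between the reactant and the product, each at its lowest located minimum. Next comes a -8.8 kcal/mol reaction energy at B3LYP/6-31G(d)//B3LYP-D3(BJ)/def2-SVP in the gas phase, in electronic energy, between the reactant and the product, each at its lowest located minimum. The third value is a -4.6 kcal/mol reaction energy at ωB97X-D/def2-SVP//B3LYP-D3(BJ)/def2-SVP in the gas phase, in electronic energy, between the reactant and the product, each at its lowest located minimum.

Now back to the saddle point: how far apart do its barriers stand, level by level? Set against B3LYP-D3(BJ)/def2-SVP, B3LYP/6-31G(d)//B3LYP-D3(BJ)/def2-SVP moves the barrier, counted from the reactant at its lowest located minimum, by 0.4 kcal/mol: the two values count as about the same; both barriers are in electronic energy in the gas phase. Then the remaining level: set against B3LYP-D3(BJ)/def2-SVP, ωB97X-D/def2-SVP//B3LYP-D3(BJ)/def2-SVP raises the barrier, counted from the reactant at its lowest located minimum, by 5.9 kcal/mol; both barriers are in electronic energy in the gas phase.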